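Look at the drawing with me, and start with the groups on the reacting atoms: `N[CH:2]([CH:3]=O)[CH2:8]O>>N/[CH:2]=[CH:8]\O.O=[CH2:3]`. You see an amino group on C2, a hydroxyl group on C8 and an aldehyde oxygen on C3. The steps classed with this one are steps that start from one molecule, taken from two public data sets and computed anew; they share one pattern of bonds with it: a carbon-hydrogen bond forms, a carbon-carbon bond breaks, a carbon-hydrogen bond breaks and a carbon-carbon single bond becomes a double bond. Membership goes by the changing bonds and by which of them share an atom, not by what else the molecule bears; the largest member has 10 non-hydrogen atoms. What is the reactant, then? The molecule `N[CH:2]([CH:3]=O)[CH2:8]O` is a chain of three carbons, with the aldehyde carbon C3 at one end, C2 in the middle and C8 at the other end. C2 carries one hydrogen, C3 carries one hydrogen, and C8 carries two, of which one is named H8. Which bonds change? C8-H8 breaks and C3-H8 forms, and you can trace H8 from C8 across to C3. C2-C3 breaks in the same step, and C2-C8 rises to a double bond. At the saddle point, the reacting atoms C2, C3, H8 and C8 form a ring of four atoms. What comes out? You get two molecules: `[CH2:3]=O`, which is formaldehyde, with C3 now bearing the former H8, and `N/[CH:2]=[CH:8]\O`, an alkene in which C2 bears the amino group and C8 bears the hydroxyl group. Electronic energies in the gas phase, barriers from the minimum at the reactant end of the path; both levels on geometries from B3LYP-D3(BJ)/def2-SVP. This step's barrier reads 68.3 kcal/mol at B3LYP-D3(BJ)/def2-SVP and 72.3 kcal/mol at ωB97M-V/def2-TZVP, a move by +4.0 kcal/mol. The class's own record, 309 steps computed alike: a median move of +2.7 kcal/mol, eight of ten from +0.1 kcal/mol to +5.4 kcal/mol: this step lies inside that span. For a next step computed alike expect the barrier at ωB97M-V/def2-TZVP within 2.7 kcal/mol of its barrier at B3LYP-D3(BJ)/def2-SVP plus the class's median: it held in eight of ten or more of these steps. Taken as it is, this step's barrier at B3LYP-D3(BJ)/def2-SVP misses the one at ωB97M-V/def2-TZVP by 4.0 kcal/mol; the class's median added gives a sum of 71.0 kcal/mol, 1.3 kcal/mol away: within the allowance. This step is one of the 309 steps counted.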